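`CC[c:9]1o[cH:8][cH:1][cH:6]1.FC(F)[CH:3]=[O:5]`

What changes in this furan cycloaddition when the group on C3 is difluoromethyl in one aldehyde and 2-chlorophenyl in the other?

That is a good question, and the drawings answer its opening part, so let us begin with them. The difluoromethyl member is `CC[c:9]1o[cH:8][cH:1][cH:6]1.FC(F)[CH:3]=[O:5]>>CC[C@@:9]12O[C@@H:8]([CH:1]=[CH:6]1)[C@H:3](C(F)F)[O:5]2`. The furan `CC[c:9]1[cH:6][cH:1][cH:8]o1` carries its ethyl group on C9, a reacting carbon, while C8, the other reacting ring carbon, carries a hydrogen. The aldehyde `[O:5]=[CH:3]C(F)F` has its difluoromethyl group on C3, the carbonyl carbon. The other member uses `[O:5]=[CH:3]c1ccccc1Cl`, with the 2-chlorophenyl group on that same C3. The one change therefore sits directly on an atom that gains a bond. Two new bonds form, C8-C3 and C9-O5, and C3-O5 drops to a single bond.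

What could one say from the structures alone? The forecaster reasoned that a group pulling electron density away from C3 should give a smaller barrier. The forecaster expected the difluoromethyl group to polarize the carbonyl strongly and to give up no conjugation at C3. The 2-chlorophenyl group would withdraw electrons only modestly, and it would sacrifice part of its conjugation as C3 rehybridizes. The forecaster concluded that the difluoromethyl aldehyde should have the lower barrier, and it guessed the size of the gap.

What follows is electronic energy at ωB97M-V/def2-TZVP on geometries from B3LYP-D3(BJ)/def2-SVP in the gas phase, with each barrier counted from the separated molecules, wherever nothing else is named. The blind forecast that the difluoromethyl member would have the lower barrier holds: the barrier in electronic energy above the separated molecules at ωB97M-V/def2-TZVP//B3LYP-D3(BJ)/def2-SVP in the gas phase for the difluoromethyl member, 14.3 kcal/mol, is lower than that for the 2-chlorophenyl member, 19.4 kcal/mol. On the size of the gap, the blind forecast of 4.0 kcal/mol for the gap by which the difluoromethyl member would lie below the other, both barriers taken in electronic energy above the separated molecules at ωB97M-V/def2-TZVP//B3LYP-D3(BJ)/def2-SVP in the gas phase, came out 1.1 kcal/mol too small, which counts as a hit. In the calculation, the barrier in electronic energy above the separated molecules at ωB97M-V/def2-TZVP//B3LYP-D3(BJ)/def2-SVP in the gas phase of the difluoromethyl member lies 5.1 kcal/mol below that of the 2-chlorophenyl member.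

Now let us look inside each transition state, bond by bond. For this comparison, bond orders are Wiberg bond orders in the IAO basis, at B3LYP-D3(BJ)/def2-SVP. Take C8-C3 now, the new bond at the atom that carries the changed group. The two members are about the same in the C8-C3 distance and the share of its change in bond order that C8-C3 has made, all at the transition state.

Next comes C9-O5, which joins the carbonyl oxygen to the ethyl-bearing ring carbon. In the optimised structures, C9-O5 at the transition state of the 2-chlorophenyl member, 1.98 Å, is shorter than that bond at the transition state of the difluoromethyl member, 2.08 Å. Turning to bond orders, the share of its change in bond order that C9-O5 has made at the transition state of the 2-chlorophenyl member, 43%, is larger than that at the transition state of the difluoromethyl member, 35%. Within the difluoromethyl member, at the transition state of the difluoromethyl member, C8-C3 is further along than C9-O5. Along the path, the transition state is central in both members.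

The step ends at `CC[C@]12C=C[C@H](O1)[C@H](C(F)F)O2` in one member and at `CC[C@]12C=C[C@H](O1)[C@H](c1ccccc1Cl)O2` in the other. Between the two sides of the step, the reaction energy in electronic energy between the separate, relaxed molecules of the two sides at ωB97M-V/def2-TZVP//B3LYP-D3(BJ)/def2-SVP in the gas phase for the 2-chlorophenyl member, -1.3 kcal/mol, is higher than that for the difluoromethyl member, -8.3 kcal/mol.

And the C9-O5 distance at the transition state, how does it go with the barrier?

In this pair the lower barrier in electronic energy above the separated molecules at ωB97M-V/def2-TZVP//B3LYP-D3(BJ)/def2-SVP in the gas phase goes with the longer C9-O5 distance at the transition state.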